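I begin with what the forecaster could see. It had the structures, the bonds that change, the level and the medium. It had no number from the calculation. So I look at the same drawing.

Here is the step: `O=[S@@:5]1[CH2:6][C:1](c2cccc(Cl)c2)=[CH:9][CH2:7][O:4]1>>O=[S:5]=[O:4].Clc1cccc([C:1](=[CH2:6])[CH:9]=[CH2:7])c1`.

The step drawn here, read from left to right, is a retro-hetero-Diels-Alder loss of sulfur dioxide from a sultine to a diene.

I walk round the ring: S5, C6, C1, C9, C7, O4, and back to S5. That makes a ring of six. C1 bears the chlorophenyl group and a double bond to C9. S5 also carries an oxygen outside the ring. Two bonds must break: C6-S5 and C7-O4. C1-C9 drops to a single bond. C6-C1 rises to a double bond. C9-C7 rises to a double bond. O4-S5 rises to a double bond as well.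

Now the forecaster's reasoning, as I follow it. The forecaster thought the sulfur-oxygen fragment a poor and strongly polarized dienophile. It reasoned that the two breaking bonds should therefore be very unequal. The forecaster reasoned that the carbon-sulfur bond started long and weak. It reasoned that the carbon-oxygen bond started shorter and stronger. It expected C6-S5 to be stretched hard at the transition state and C7-O4 to stay shorter.

The barrier comes next. The forecaster assumed that rings of this kind give up sulfur dioxide on gentle warming. It inferred a barrier that gentle warming would overcome. The forecaster judged that the aryl group would stabilize the emerging diene. It expected that group to keep the barrier toward the lower side of its range.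

One question remains, the look of the transition state. The forecaster expected both bonds to be stretched and neither to be gone. It concluded that the transition state should lie roughly midway between reactant and products.

That is the forecast. I turn to the calculation and take the geometry.

The path opens with C6-S5 at 1.90 Å at the reactant end of the path. The optimised saddle structure has C6-S5 at 2.26 Å at the transition state.

The forecast of 2.45 Å for C6-S5 was 0.19 Å too long.

On to the oxygen side of the ring. Here the path opens with C7-O4 at 1.45 Å at the reactant end of the path. The same saddle structure has C7-O4 at 2.00 Å at the transition state.

The forecast of 2.05 Å for C7-O4 was 0.05 Å too long, which counts as a hit.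

Lengths are done, so I go to bonding. The bond orders are of Wiberg's kind, in the IAO basis and the charges are IAO charges, at B3LYP-D3(BJ)/def2-SVP. The two breaking bonds appear as C6-S5 with a bond order of 0.43 at the transition state and C7-O4 with a bond order of 0.37. The carbon frame shows C6-C1 with a bond order of 1.35, C1-C9 with a bond order of 1.38 and C9-C7 with a bond order of 1.44. The departing fragment has O4-S5 with a bond order of 1.12.

How far have the breaking bonds come? C6-S5 has covered 50% of the way to its product bond order, and C7-O4 has covered 60% of the way to its product bond order. On average the two breaking bonds stand at 55% of their change in bond order.

The blind forecast that the transition state would be central holds: the transition state is central. Along the path the bonds change in one stage.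

Charges next, each atom beside itself. I set -0.56 e on O4 at the reactant end of the path beside -0.68 e on O4 at the transition state. For sulfur I pair 1.24 e on S5 at the reactant end of the path with 1.27 e on S5 at the transition state. The carbon that gives up the oxygen has -0.06 e on C7 at the reactant end of the path and then -0.12 e on C7 at the transition state. The carbon that gives up the sulfur has -0.41 e on C6 at the reactant end of the path and then -0.36 e on C6 at the transition state.

Energies are all that I have left. Barriers are counted from the minimum at the reactant end of the path; unless something else is named they are given in free energy (harmonic, 1 M), in the gas phase, at ωB97X-D/def2-TZVP//B3LYP-D3(BJ)/def2-SVP. The path computed for this step runs through the exo saddle point, though the endo one is lower in energy.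

The two ends of the step are separated by a reaction energy of -0.7 kcal/mol in free energy (harmonic, 1 M) between the minima at the two ends of the path at ωB97X-D/def2-TZVP//B3LYP-D3(BJ)/def2-SVP in the gas phase.

The climb to the saddle point comes out as a barrier of 20.4 kcal/mol in free energy (harmonic, 1 M) above the minimum at the reactant end of the path at ωB97X-D/def2-TZVP//B3LYP-D3(BJ)/def2-SVP in the gas phase.

The blind forecast of 27.0 kcal/mol for the barrier in free energy (harmonic, 1 M) above the minimum at the reactant end of the path at ωB97X-D/def2-TZVP//B3LYP-D3(BJ)/def2-SVP in the gas phase was 6.6 kcal/mol too high.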